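`COC(=O)[C:8]1=[C:4](OC(F)(F)F)[C@@H:5]2[CH:3]=[CH:7][C@H:10]1[CH2:11][CH2:2]2`

The ester group sits on C8 and the trifluoromethoxy group on C4, and these two carbons share a double bond. C8 is bonded to the bridgehead C10, and C4 to the bridgehead C5. Each substituted alkene carbon therefore stands next to a carbon that loses a bond. Another double bond, C7-C3, links the two bridgeheads on the other side, and the two-carbon bridge C11-C2 completes the bicyclic skeleton. The reaction as drawn is `COC(=O)[C:8]1=[C:4](OC(F)(F)F)[C@@H:5]2[CH:3]=[CH:7][C@H:10]1[CH2:11][CH2:2]2>>COC(=O)[c:8]1[c:4](OC(F)(F)F)[cH:5][cH:3][cH:7][cH:10]1.[CH2:11]=[CH2:2]`. The step drawn here, read from left to right, is a retro-Diels-Alder loss of an alkene from a bicyclooctadiene to an arene. C5-C2 and C10-C11 break, and C2 and C11 leave as `C=C`.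

The forecaster reasoned that loosening C5-C2 would put developing radical character at C5, which could spread through the C4-C8 double bond onto C8 and into the ester group. Loosening C10-C11 would send it onto C4 instead, and the forecaster thought the trifluoromethoxy oxygen a weaker partner. The forecaster expected C5-C2 to change before C10-C11 for that reason. The forecaster judged that the new pi system should be only partly built at the transition state, and it concluded that this transition state would be central. The forecaster reasoned that the two ring substituents should lower the barrier a little, and that the pi system next to the breaking bonds should weaken them. The forecaster pictured one transition state with no intermediate, and it expected both bonds to lengthen in one concerted motion.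

Barriers are counted from the minimum at the reactant end of the path; unless something else is named they are given in electronic energy, in the gas phase, at B3LYP-D3(BJ)/def2-SVP. Throughout, bond orders are Wiberg bond orders in the IAO basis.

Where does the transition state lie? The transition state lies at 44% of the stretch of the path in which the bonds change. C5-C2 and C10-C11 are the bonds to look at there. At 44% of the stretch of the path in which the bonds change the electronic energy at B3LYP-D3(BJ)/def2-SVP in the gas phase is 29.2 kcal/mol above the minimum at the reactant end of the path, with C5-C2 at 2.13 Å (bond order 0.45), C10-C11 at 2.07 Å (0.49). On the placing of the saddle point, the blind forecast that the transition state would be central holds: judged by how far the bond changes have come, the transition state is central.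

The climb comes out as a barrier in electronic energy above the minimum at the reactant end of the path at B3LYP-D3(BJ)/def2-SVP in the gas phase that comes to 29.2 kcal/mol. Beside it stands a barrier in electronic energy above the minimum at the reactant end of the path at ωB97M-V/def2-TZVP//B3LYP-D3(BJ)/def2-SVP in the gas phase that comes to 35.4 kcal/mol. As for the height, the blind forecast of 36.0 kcal/mol for the barrier in electronic energy above the minimum at the reactant end of the path at B3LYP-D3(BJ)/def2-SVP in the gas phase came out 6.8 kcal/mol too high.

Do C5-C2 and C10-C11 change one after the other? C5-C2 reaches half of its change at 43% of the stretch of the path in which the bonds change, and C10-C11 reaches half of its change at 45% of that stretch. C5-C2 and C10-C11 are about equally far along at the transition state. Now the sequence. The blind forecast that C5-C2 would change before C10-C11 along the path stays open: the calculation does not settle it. The forecast that the path would run in one stage holds: along the path the bonds change in one stage.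

On the descent, C5-C2 and C10-C11 are again the bonds to look at. At 98% of the stretch of the path in which the bonds change the electronic energy at B3LYP-D3(BJ)/def2-SVP in the gas phase is 9.4 kcal/mol above the minimum at the reactant end of the path, with C5-C2 at 2.64 Å (bond order 0.05), C10-C11 at 2.60 Å (0.05). At 98% of that stretch the path is not yet at its end: the energy there lies 13.7 kcal/mol above the minimum at the product end of the path. The calculation gives a -4.3 kcal/mol reaction energy in electronic energy between the minima at the two ends of the path at B3LYP-D3(BJ)/def2-SVP in the gas phase.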